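`O[c:3]1[n:8][n:2][o:1][n:4]1`

Let us start with the ring in which the bonds change. At the saddle point the reacting atoms form a ring of five atoms: C3, N8, N2, O1 and N4.

Now we draw the reactant, `O[c:3]1[n:8][n:2][o:1][n:4]1`. Its ring runs from C3 to N8, on to N2 and O1, then to N4 and back to C3, and the hydroxy group sits on C3. Two bonds break in this step: C3-N8 and N4-O1. The ring opens into two pieces, `[N:4]#[C:3]O` and `[N-:8]=[N+:2]=[O:1]`. In the first piece, C3 and N4 are joined by a triple bond and C3 keeps the hydroxy group. In the second, N2 carries a double bond to N8 and a double bond to O1, with a formal plus charge on N2 and a formal minus charge on N8.

The saddle point and the minima on both sides come from an optimisation at B3LYP-D3(BJ)/def2-SVP. Every other level on our board is a single point on those geometries. What questions do we put to them? How high is the barrier at each level? What is the reaction energy at each? And how far does each barrier lie from the one at the geometry's own level?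

We fix our convention before writing any energy: the level is B3LYP-D3(BJ)/def2-SVP in the gas phase and the energies are given in electronic energy, unless something else is named; a barrier is counted from the minimum at the reactant end of the path. The geometry's own level gives a 37.1 kcal/mol barrier in electronic energy above the minimum at the reactant end of the path at B3LYP-D3(BJ)/def2-SVP in the gas phase. Next to it we write a 37.3 kcal/mol barrier in electronic energy above the minimum at the reactant end of the path at B3LYP/def2-SVP//B3LYP-D3(BJ)/def2-SVP in the gas phase. The third entry on the board is a 47.1 kcal/mol barrier in electronic energy above the minimum at the reactant end of the path at ωB97M-V/def2-TZVP//B3LYP-D3(BJ)/def2-SVP in the gas phase.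

Now the two ends of the path, level by level. We begin with a reaction energy of -7.2 kcal/mol in electronic energy between the minima at the two ends of the path at B3LYP-D3(BJ)/def2-SVP in the gas phase. The next line carries a reaction energy of -8.0 kcal/mol in electronic energy between the minima at the two ends of the path at B3LYP/def2-SVP//B3LYP-D3(BJ)/def2-SVP in the gas phase. The third line carries a reaction energy of -3.0 kcal/mol in electronic energy between the minima at the two ends of the path at ωB97M-V/def2-TZVP//B3LYP-D3(BJ)/def2-SVP in the gas phase.

We return to the barriers and take the other levels in the same order, each against the geometry's own. For the first, going from B3LYP-D3(BJ)/def2-SVP to B3LYP/def2-SVP//B3LYP-D3(BJ)/def2-SVP, in electronic energy in the gas phase, moves the barrier, counted from the minimum at the reactant end of the path, by 0.2 kcal/mol, which counts as about the same. For the second, going from B3LYP-D3(BJ)/def2-SVP to ωB97M-V/def2-TZVP//B3LYP-D3(BJ)/def2-SVP, in electronic energy in the gas phase, raises the barrier, counted from the minimum at the reactant end of the path, by 10.0 kcal/mol.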